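I look at the bonds that have to change in `CCC(=O)[C:3]1=[CH:2][S:9][C:7](C)(C)[CH:6]=[CH:1]1>>CCC(=O)/[C:3]([CH:2]=[S:9])=[CH:1]/[CH:6]=[C:7](C)C`. One bond breaks: S9-C7. Nothing new has to be joined between atoms that were apart. The ring as drawn holds six atoms: S9, C2, C3, C1, C6 and C7. C7 carries two methyl groups, and C3 carries the propanoyl group. With S9-C7 gone, the double bonds have to shift. S9-C2 rises to a double bond. C7-C6 rises to a double bond. C1-C3 rises to a double bond. C6-C1 drops to a single bond. C3-C2 drops to a single bond. I check this against the drawn product. S9 now ends the arm on C2, and C7 ends the other arm with its two methyl groups. The drawing is clear, so I can name the step.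

The step drawn here, read from left to right, is a six-electron ring opening of a 2H-thiopyran, in which the bond from sulfur to the saturated ring carbon breaks, to an open-chain thiocarbonyl compound with a cis middle double bond.

Now I turn to the energy. The saddle point and the minima on both sides were optimised at B3LYP-D3(BJ)/def2-SVP, and every other level is a single point on those structures. How high is the barrier? How far does that number differ from level to level? What does each level give for the reaction energy? I need the convention in place before I answer. For the energies, here the level is B3LYP-D3(BJ)/def2-SVP in the gas phase, energies are told in electronic energy and a barrier is measured from the reactant at its lowest located minimum, save where something else is named.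

I begin with the level of the structures, which gives a 24.4 kcal/mol barrier at B3LYP-D3(BJ)/def2-SVP in the gas phase, in electronic energy, above the reactant at its lowest located minimum. Next comes a 24.9 kcal/mol barrier at B3LYP/def2-SVP//B3LYP-D3(BJ)/def2-SVP in the gas phase, in electronic energy, above the reactant at its lowest located minimum. A change of basis set brings a 23.8 kcal/mol barrier at B3LYP/6-31G(d)//B3LYP-D3(BJ)/def2-SVP in the gas phase, in electronic energy, above the reactant at its lowest located minimum. Two levels remain. One of them gives a 32.1 kcal/mol barrier at ωB97M-V/def2-TZVP//B3LYP-D3(BJ)/def2-SVP in the gas phase, in electronic energy, above the reactant at its lowest located minimum. The other gives a 30.6 kcal/mol barrier at ωB97X-D/def2-TZVP//B3LYP-D3(BJ)/def2-SVP in the gas phase, in electronic energy, above the reactant at its lowest located minimum.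

Now I go to the far end of the path. The level of the structures gives a reaction energy of 15.3 kcal/mol at B3LYP-D3(BJ)/def2-SVP in the gas phase, in electronic energy, between the reactant and the product, each at its lowest located minimum. Next comes a reaction energy of 11.8 kcal/mol at B3LYP/def2-SVP//B3LYP-D3(BJ)/def2-SVP in the gas phase, in electronic energy, between the reactant and the product, each at its lowest located minimum. The change of basis set brings a reaction energy of 10.6 kcal/mol at B3LYP/6-31G(d)//B3LYP-D3(BJ)/def2-SVP in the gas phase, in electronic energy, between the reactant and the product, each at its lowest located minimum. For the last two levels I write down a reaction energy of 22.1 kcal/mol at ωB97M-V/def2-TZVP//B3LYP-D3(BJ)/def2-SVP in the gas phase, in electronic energy, between the reactant and the product, each at its lowest located minimum. Beside it goes a reaction energy of 20.0 kcal/mol at ωB97X-D/def2-TZVP//B3LYP-D3(BJ)/def2-SVP in the gas phase, in electronic energy, between the reactant and the product, each at its lowest located minimum.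

Back to the barrier. I set each level against the level of the structures, keeping my order.

In electronic energy in the gas phase, the change from B3LYP-D3(BJ)/def2-SVP to B3LYP/def2-SVP//B3LYP-D3(BJ)/def2-SVP moves the barrier, counted from the reactant at its lowest located minimum, by 0.5 kcal/mol: the two values count as about the same.

I take the other basis set next.

In electronic energy in the gas phase, the change from B3LYP-D3(BJ)/def2-SVP to B3LYP/6-31G(d)//B3LYP-D3(BJ)/def2-SVP moves the barrier, counted from the reactant at its lowest located minimum, by 0.6 kcal/mol: the two values count as about the same (this shift includes the effect of dropping the dispersion correction).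

Two comparisons are left.

In electronic energy in the gas phase, the change from B3LYP-D3(BJ)/def2-SVP to ωB97M-V/def2-TZVP//B3LYP-D3(BJ)/def2-SVP raises the barrier, counted from the reactant at its lowest located minimum, by 7.7 kcal/mol.

I finish with the last level.

In electronic energy in the gas phase, the change from B3LYP-D3(BJ)/def2-SVP to ωB97X-D/def2-TZVP//B3LYP-D3(BJ)/def2-SVP raises the barrier, counted from the reactant at its lowest located minimum, by 6.2 kcal/mol.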